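`C[Se@@:5](=[O:1])[CH2:7][CH2:9]c1cccc(Cl)c1`

Selenium Se5 carries three groups as drawn: a methyl group, the oxygen O1 on a double bond, and the methylene carbon C7 of a two-carbon chain. The neighbouring carbon in that chain, C9, is also a methylene; it bears the hydrogen H9 and a benzene ring with a chlorine meta to the chain. The reaction as drawn is `C[Se@@:5](=[O:1])[CH2:7][CH2:9]c1cccc(Cl)c1>>C[Se:5][OH:1].Clc1cccc([CH:9]=[CH2:7])c1`. As drawn, from left to right, this step is a selenoxide syn elimination.

One molecule goes in and two come out, and nothing else appears on either side: no base, no acid, no second reagent. The starting selenoxide is neutral as drawn, with no formal charge on any atom, and its selenium is drawn with a defined configuration. Five named atoms take part, and they can be read in a line: O1, Se5, C7, C9, H9. The methyl carbon, the chlorine and the ring carbons carry no label.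

Two bonds break and one forms. H9-C9 breaks and H9-O1 forms, which carries H9 from carbon over to oxygen. C7-Se5 breaks, and that parts the carbon chain from selenium. C9-C7 rises to a double bond, and Se5-O1 drops to a single bond. The two products are a small selenium compound, in which Se5 bears its methyl group and O1, now a hydroxyl oxygen, and a chlorostyrene, in which the old two-carbon chain has become a vinyl group: C7 is a terminal methylene, and C9 bears the ring and one hydrogen.

On geometries from B3LYP-D3(BJ)/def2-SVP throughout: electronic energies in the gas phase, with barriers from the reactant at its lowest located minimum. 18.3 kcal/mol at B3LYP-D3(BJ)/def2-SVP, 20.5 kcal/mol at B3LYP-D3(BJ)/def2-TZVP: this step's barrier moves by +2.2 kcal/mol between the two. The class's own record, 57 steps computed alike: a median move of +2.6 kcal/mol, eight of ten from +1.7 kcal/mol to +3.2 kcal/mol: this step lies inside that span. What to allow for on a next step of this class computed alike: 0.9 kcal/mol around the barrier at B3LYP-D3(BJ)/def2-SVP with the class's median added, as in eight of ten or more of these steps. This step's own sum, 20.9 kcal/mol, misses its barrier at B3LYP-D3(BJ)/def2-TZVP by 0.4 kcal/mol: within the allowance; with nothing added the two barriers lie 2.2 kcal/mol apart; this step is itself among the 57 steps counted.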